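The forecaster could see two drawn structures, the list of bonds that change, and the setting of the calculation; no energy, no length and no bond order was available to it. The reactant is `N[CH2:1][CH:8]1[NH:4][C:5]1=O`, a three-membered ring built from C8, N4 and the carbonyl carbon C5, with an aminomethyl group attached through C1 to C8. The product is `[H]/[N:4]=[CH:8]\[C:5](=O)[CH2:1]N`, an open chain. Setting the two drawings side by side gives the bookkeeping. C1-C8 breaks and C5-N4 breaks, while C1-C5 forms, so the ring is gone in the product and the aminomethyl carbon stands on the carbonyl carbon. C8-N4 rises to a double bond. The reacting atoms C1, C8, N4 and C5 form a ring of four atoms at the transition state.

From these drawings the forecaster reasoned that opening the small amide ring to an imine and a ketone should release much energy. It reasoned further that a saturated carbon shifting between two neighbours would have to sit bridged between C8 and C5, with one partial bond to each, while the bond from C5 to N4 would have to stretch as well. The forecaster thought that the amino group next to C1, the lone pair on N4 and the carbonyl oxygen could each ease the reorganisation. In the forecaster's view these helps would moderate the cost of changing three bonds but should leave an intrinsic price, and from that balance it guessed its barrier. The forecaster argued that a strong driving force should keep the transition state from lying late. It pictured the bridging carbon in a fairly symmetric arrangement, and it expected the old bond to C8 to be somewhat the shorter of the two contacts. The forecaster concluded that the transition state would be central.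

The saddle point and the energies are the RGD1 data set's: electronic energies at B3LYP-D3/TZVP in the gas phase, each side as the set optimised it. The set assigned the saddle point to this reaction with a trained classifier and reports no path followed from it at a DFT level. Bond orders (Wiberg, IAO basis) and IAO charges are ours, at B3LYP-D3(BJ)/def2-SVP on the set's geometries. The set lists the step the other way round, so the barrier at the set's level is counted from the set's energies of the saddle point and of the side told here as the reactant.

The geometry of the saddle point comes before the energies, and the bond to ask about is the one that holds the migrating carbon in the reactant. The optimised structure has C1-C8 measuring 2.11 Å at the transition state. On this distance, the forecast of 1.95 Å for C1-C8 came out 0.16 Å too short. The contact to the carbonyl carbon is the counterpart, and the calculation finds C1-C5 measuring 2.34 Å. The forecast of 2.05 Å for C1-C5 came out 0.29 Å too short. The ring bond of the amide completes the set, with C5-N4 measuring 2.39 Å.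

The bond orders describe the same picture in another currency. The three partial bonds show a C1-C8 bond order of 0.31, a C5-N4 bond order of 0.26 and a C1-C5 bond order of 0.24. The bond of the imine has a C8-N4 bond order of 1.45. Expressed as shares of each bond's change, C1-C8 stands at 69% of its change in bond order, and C1-C5 stands at 24% of its change in bond order. For the amide bond, C5-N4 stands at 81% of its change in bond order. Comparing the two bonds of the migrating carbon, C1-C8 is further along than C1-C5 at the transition state. On average the three forming and breaking bonds stand at 58% of their change in bond order at the transition state. As to where the saddle point stands between the two sides, the blind forecast that the transition state would be central holds: the transition state is central.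

The energies remain. The computed balance of the step is a reaction energy of -19.4 kcal/mol. The back reaction faces a reverse barrier of 64.5 kcal/mol above the product. For the step as told, the saddle point gives a barrier above the reactant that comes to 45.1 kcal/mol. Regarding this height, the blind forecast of 45.0 kcal/mol for the barrier came out 0.1 kcal/mol too low, which counts as a hit.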